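`[H]/N=C(N)/[N:8]=[CH:9]\N`

Look first at the ring of three atoms at the saddle point, N8, C9 and H9, in the step `[H]/N=C(N)/[N:8]=[CH:9]\N>>[H]/N=C(\N)[NH:8][C-:9]=[NH2+]`. Where does H9 start, and where does it end? It starts on C9 and ends on N8, the neighbouring atom. You can read the bond changes straight from the two drawings: C9-H9 breaks, N8-H9 forms, C9-N8 drops to a single bond, and the bond from C9 to its terminal nitrogen rises to a double bond. What happens to the charges as drawn? The product carries a formal negative charge on C9 and a formal positive charge on the nitrogen attached to it. The carbon on the far side of N8, with its two nitrogens, is bonded the same way at both ends of the step.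

The saddle point and the minima on both sides were optimised at B3LYP-D3(BJ)/def2-SVP, and every other level here is a single point on those geometries. That leaves you with three questions. How far does the barrier shift from level to level? How high is it at each level? And what energy separates the two ends of the path?

One convention comes in here: energies are given in electronic energy at B3LYP-D3(BJ)/def2-SVP in the gas phase, unless something else is named, and a barrier is counted from the minimum at the reactant end of the path.

Take the shifts one level at a time, beginning with the level whose name stands closest to the geometry's own. In the calculation, going from B3LYP-D3(BJ)/def2-SVP to B3LYP/def2-SVP//B3LYP-D3(BJ)/def2-SVP, in electronic energy in the gas phase, moves the barrier, counted from the minimum at the reactant end of the path, by 0.2 kcal/mol, which counts as about the same. Now try a level with another name and another basis set: going from B3LYP-D3(BJ)/def2-SVP to M06-2X/def2-TZVP//B3LYP-D3(BJ)/def2-SVP, in electronic energy in the gas phase, moves the barrier, counted from the minimum at the reactant end of the path, by 0.5 kcal/mol, which counts as about the same. And the remaining level? Going from B3LYP-D3(BJ)/def2-SVP to ωB97M-V/def2-TZVP//B3LYP-D3(BJ)/def2-SVP, in electronic energy in the gas phase, lowers the barrier, counted from the minimum at the reactant end of the path, by 1.2 kcal/mol.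

Now you can turn to the heights themselves, level by level. With the saddle point and the minima on both sides kept as optimised at B3LYP-D3(BJ)/def2-SVP, the barrier in electronic energy above the minimum at the reactant end of the path in the gas phase comes to 75.6 kcal/mol at B3LYP-D3(BJ)/def2-SVP, 75.4 kcal/mol at B3LYP/def2-SVP, 75.1 kcal/mol at M06-2X/def2-TZVP and 74.4 kcal/mol at ωB97M-V/def2-TZVP.

What about the two ends of the path? For this step, the calculation arrives at a reaction energy of 30.1 kcal/mol in electronic energy between the minima at the two ends of the path at B3LYP-D3(BJ)/def2-SVP in the gas phase. Next comes a reaction energy of 30.1 kcal/mol in electronic energy between the minima at the two ends of the path at B3LYP/def2-SVP//B3LYP-D3(BJ)/def2-SVP in the gas phase. After that you have a reaction energy of 28.2 kcal/mol in electronic energy between the minima at the two ends of the path at M06-2X/def2-TZVP//B3LYP-D3(BJ)/def2-SVP in the gas phase. The list closes with a reaction energy of 27.2 kcal/mol in electronic energy between the minima at the two ends of the path at ωB97M-V/def2-TZVP//B3LYP-D3(BJ)/def2-SVP in the gas phase.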